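On the reactant side stand a furan ring of five atoms that carries a methoxy group next to the ring oxygen, and an alkyne with a cyano group at each end: `CO[c:6]1o[cH:9][cH:1][cH:7]1.N#C[C:8]#[C:4]C#N>>CO[C@:6]12O[C@H:9]([CH:1]=[CH:7]1)[C:4](C#N)=[C:8]2C#N`. Two bonds form, C6-C8 and C9-C4, and the product is a bicycle with an oxygen bridge.

For the furan and the alkyne, the reactant end of the path is one complex in which the two partners lie side by side.

The IAO charges on the labelled atoms, at B3LYP-D3(BJ)/def2-SVP, in e, each at the reactant end of the path, at the transition state and at the product end: C6 0.37, 0.42, 0.40; C7 -0.26, -0.20, -0.14; C1 -0.18, -0.14, -0.15; C9 -0.01, 0.05, 0.09; C8 -0.01, -0.12, -0.05; C4 0.01, -0.05, -0.01.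

C8 is one of the two alkyne carbons; it bears a cyano group and is the one that becomes bonded to the ring carbon with the methoxy group. In the calculation, on the way to the transition state C8 has become more negative by 0.11 e: the largest such shift among the labelled atoms.

Summed without regard to sign, the charge on the labelled atoms is larger at the transition state than at either end of the path.

Bond by bond, the Wiberg order (IAO basis, at B3LYP-D3(BJ)/def2-SVP) at the reactant end of the path, the transition state, the product end: C6-C8 0.01, 0.17, 0.87; C9-C4 0.02, 0.48, 0.93; C7-C1 1.26, 1.54, 1.94; C6-C7 1.50, 1.27, 0.95; C1-C9 1.62, 1.25, 0.97; C8-C4 2.49, 2.10, 1.70.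

C9-C4 joins the furan carbon that bears a hydrogen next to the ring oxygen with the other alkyne carbon, while C6-C8 ends at the carbon that holds the methoxy group. By the computed orders, among the bonds that form or break the one furthest along at the transition state is C9-C4, which forms, at 50% of its change in bond order; the one least far along is C6-C8, which forms, at 19%.

The synchronicity at the transition state is 0.54: it is counted only over the bonds that form or break (C6-C8 and C9-C4), not over those that only change their order, and 1 would mean that all of them have gone through the same share of their change in bond order.

Reactant end of the path, transition state, product end: in that order, the sum of the Wiberg orders of the changing bonds that end at one atom: C8 (C6-C8 and C8-C4): 2.50, 2.27, 2.57, the transition state's the lowest of the three.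

The reacting atoms form a ring of six at the transition state. The addition of the alkyne to the furan has a 10.5 kcal/mol barrier in electronic energy above the separated molecules at ωB97M-V/def2-TZVP//B3LYP-D3(BJ)/def2-SVP in the gas phase.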